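Exam question: which bonds change in the step `CCC(=O)[C:5]1=[C:4](Cl)[CH2:6][N:8]=[N:9][CH2:3]1>>CCC(=O)[C:5]([C:4](Cl)=[CH2:6])=[CH2:3].[N:8]#[N:9]`, and how high is its barrier?

The bonds to break are C6-N8 and C3-N9. The bonds to be made are no new links between atoms but multiple bonds on existing ones: C6-C4 rises to a double bond, C5-C3 rises to a double bond and N9-N8 rises to a triple bond, while C4-C5 drops to a single bond. That is the whole list of changes.

The reactant is a six-membered ring, read round as C5, C4, C6, N8, N9, C3 and back to C5. Its two double bonds are C4-C5 and N9-N8, and two methylene carbons, C6 and C3, separate them. C6 links C4 to N8, and C3 links C5 to N9. Chlorine stands on C4, and C5 carries the propanoyl group, a ketone whose carbonyl carbon is bonded directly to the ring.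

All six ring bonds are on the list of changes, and no bond outside the ring is on it: the carbon-chlorine bond and the ketone group come through as drawn. One reactant gives two products. N8 and N9 leave as a nitrogen molecule with its triple bond. The four carbons stay in one open chain, C6, C4, C5, C3, a diene with methylene ends at C6 and C3, whose two double bonds are joined by C4-C5. In that diene, chlorine stands on the inner carbon C4 and the propanoyl group on the neighbouring inner carbon C5.

Energies are electronic, at B3LYP-D3(BJ)/def2-SVP; the barrier is counted from the minimum at the reactant end of the path; each number in a solvent rests on single points at the gas-phase geometries and is set against the gas phase; 0.5 kcal/mol or less counts as about the same. The calculation gives this step a barrier of 11.0 kcal/mol in the gas phase. In acetonitrile the conductor-like model raises the barrier by 1.7 kcal/mol and SMD raises it by 2.7 kcal/mol. In toluene the conductor-like model raises the barrier by 1.0 kcal/mol and SMD raises it by 1.6 kcal/mol. In the conductor-like model the barrier comes out 0.7 kcal/mol higher in acetonitrile than in toluene. The charges are IAO charges. The labelled atoms are the ring atoms C3, C4, C5, C6, N8 and N9 as drawn, where C6-N8 and C3-N9 break, C6-C4 and C5-C3 rise to double bonds, N9-N8 rises to a triple bond and C4-C5 drops to a single bond. At the transition state the labelled atoms bear about as much charge, signs aside, as at the reactant end of the path. Take 100 steps computed alike whose labelled atoms bear about as much charge, signs aside, at the transition state: acetonitrile in the conductor-like model lowers the barrier in 54 of them, leaves it about the same in 33 and raises it in 13; this step is among the 13 with the higher barrier; in SMD acetonitrile raises this step's barrier.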